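`Clc1ccc([N:2]=[N+:5]=[N-:9])cc1.C/[CH:1]=[CH:4]\C=O`

The ring to watch holds five atoms: N2, N5, N9, C1 and C4. Here is the step as drawn: `Clc1ccc([N:2]=[N+:5]=[N-:9])cc1.C/[CH:1]=[CH:4]\C=O>>C[C@@H:1]1[N:9]=[N:5][N:2](c2ccc(Cl)cc2)[C@@H:4]1C=O`. As drawn, from left to right, this step is a 1,3-dipolar cycloaddition of an azide to an alkene. Partner A is `[N-:9]=[N+:5]=[N:2]c1ccc(Cl)cc1`, which bears N2, N5 and N9, and partner B is `C/[CH:1]=[CH:4]\C=O`, which bears C1 and C4.

Reading the drawing: N5 stands between N2 and N9, with the formal plus charge on N5 and the formal minus charge on N9. N2 carries the chlorinated benzene ring. C1 carries the methyl group and C4 carries the aldehyde group, and the two carbons are joined by the double bond. Two bonds form in the same step, N2-C4 and N9-C1. Going round the product, the ring reads N2, N5, N9, C1, C4 and back to N2. C4-C1 drops to a single bond, and N2-N5 drops to a single bond.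

One convention for these notes: the charges are IAO charges and the bond orders are of Wiberg's kind, in the IAO basis, at B3LYP-D3(BJ)/def2-SVP.

What do I want to pin down? How long are the new bonds at the saddle point? Which of them has come further? Where does the structure lie between the two ends? Which partner gives electrons, and what does it cost to bend each partner into shape?

Lengths, then. The optimised saddle point has N2-C4 at 2.20 Å and N9-C1 at 1.98 Å at the transition state, against N2-C4 at 1.46 Å at the product end of the path and N9-C1 at 1.48 Å. The carbonyl group on C4 is s-trans in this structure. It has a single imaginary frequency of 379i cm-1, and of the stretching of the two forming bonds in the imaginary mode, N9-C1 makes up 71%.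

Now the question of which new bond has come further. At the transition state, N9-C1 is further along than N2-C4, because the bond order of N9-C1 at the transition state, 0.45, is larger than that of N2-C4, 0.29. In terms of progress, N2-C4 has covered 30% of the way to its product bond order at the transition state, and N9-C1 has covered 46% of the way to its product bond order. What about the two bonds that lose order on the way to the product? The saddle point has an N2-N5 bond order of 1.41 and a C4-C1 bond order of 1.41.

Where does this put the structure on the path? On average the two forming bonds stand at 38% of their change in bond order. This is an early transition state, and the path has a single stage. The two new bonds come with a synchronicity of 0.80 at the transition state.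

Which way does charge go between the partners? Partner B has given up 0.04 e of charge at the transition state, and partner A has taken up 0.04 e of charge at the transition state.

Energies next. What follows is electronic energy at ωB97M-V/def2-TZVP on geometries from B3LYP-D3(BJ)/def2-SVP in the gas phase, with each barrier counted from the complex of the two partners, wherever nothing else is named.

What does the bending cost for each partner? The electronic distortion energy of partner A at B3LYP-D3(BJ)/def2-SVP in the gas phase, 24.1 kcal/mol, is larger than that of partner B, 9.5 kcal/mol. Against that cost stands an electronic interaction energy of -20.5 kcal/mol between the two distorted partners at the transition state at B3LYP-D3(BJ)/def2-SVP in the gas phase.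

How high is the climb from the complex? The calculation gives a 23.7 kcal/mol barrier at ωB97M-V/def2-TZVP//B3LYP-D3(BJ)/def2-SVP in the gas phase, in electronic energy, above the complex of the two partners.

And where does the step end, once the ring is closed? The path finishes with a -23.6 kcal/mol reaction energy at ωB97M-V/def2-TZVP//B3LYP-D3(BJ)/def2-SVP in the gas phase, in electronic energy, between the minima at the two ends of the path.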